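`Br/[CH:7]=[CH:3]/[CH:9]=[CH2:2].COc1ccccc1[CH:4]=[O:6]`

Bromine sits on C7, at one end of the four-carbon chain. C2, at the other end, is a bare methylene. C4 is the aldehyde carbon. It carries the aryl ring, and a methoxy group stands on the ring carbon next to it. O6 is the aldehyde oxygen. I write the step down as drawn: `Br/[CH:7]=[CH:3]/[CH:9]=[CH2:2].COc1ccccc1[CH:4]=[O:6]>>COc1ccccc1[C@@H:4]1[C@@H:7](Br)[CH:3]=[CH:9][CH2:2][O:6]1`. Two bonds form, C7-C4 and C2-O6. A ring of six atoms closes. C4-O6 drops to a single bond. C7-C3 and C9-C2 drop to single bonds, and C3-C9 rises to a double bond.

The step drawn here, read from left to right, is a hetero-Diels-Alder reaction of a diene with a heterodienophile.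

How hard should this be? I take the forecaster's reasoning from the structures alone. The forecaster reasoned that a carbonyl group was a weak partner without a strong acid. It reasoned that nothing here would activate it. The forecaster thought the methoxy group would leave the carbonyl carbon less electrophilic. The forecaster thought the bromine would do nothing much to the reactivity of the chain. The forecaster expected a barrier above that of an ordinary all-carbon case. On the energy of the whole step, the forecaster reasoned that trading the carbon-oxygen pi bond and a carbon-carbon pi bond for two new sigma bonds should pay less than in carbon-only cases. It reasoned that the aldehyde would also lose its conjugation with the ring. It expected a downhill reaction all the same.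

Now I fix my terms. The setting, unless another is named: electronic energy, ωB97M-V/def2-TZVP//B3LYP-D3(BJ)/def2-SVP, the gas phase, with a barrier measured from the separated molecules. This step's numbers are for its exo transition state, which lies above the endo one.

The calculation gives a barrier of 27.4 kcal/mol above the separated molecules, in electronic energy at ωB97M-V/def2-TZVP//B3LYP-D3(BJ)/def2-SVP in the gas phase. The blind forecast of 32.0 kcal/mol for the barrier in electronic energy above the separated molecules at ωB97M-V/def2-TZVP//B3LYP-D3(BJ)/def2-SVP in the gas phase turned out 4.6 kcal/mol too high.

That count starts from two molecules far apart. The partners can also meet in a complex, and I can start there. Starting from the complex, the calculation has a barrier of 31.1 kcal/mol above the complex of the two partners, in electronic energy at ωB97M-V/def2-TZVP//B3LYP-D3(BJ)/def2-SVP in the gas phase. How far apart do the two zeros lie? Counted from the complex of the two partners the barrier in electronic energy at B3LYP-D3(BJ)/def2-SVP in the gas phase is 5.7 kcal/mol higher than counted from the separated molecules. One caution: in a basis of this size each partner borrows the other's basis functions once the two are close, which lowers the complex and the transition state by a few kcal/mol against the separated molecules (basis-set superposition).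

Next I hold the structures still and change the method. One set of structures, the saddle point and the minima on both sides as optimised at B3LYP-D3(BJ)/def2-SVP, gives a barrier in electronic energy above the separated molecules in the gas phase of 21.4 kcal/mol at B3LYP-D3(BJ)/def2-SVP, 21.4 kcal/mol at B3LYP-D3(BJ)/6-31G(d), 25.4 kcal/mol at B3LYP-D3(BJ)/def2-TZVP and 27.4 kcal/mol at ωB97M-V/def2-TZVP. I take the shifts one at a time. In electronic energy in the gas phase, the change from B3LYP-D3(BJ)/def2-SVP to B3LYP-D3(BJ)/6-31G(d)//B3LYP-D3(BJ)/def2-SVP moves the barrier, counted from the separated molecules, by 0.0 kcal/mol: the two values count as about the same. In electronic energy in the gas phase, the change from B3LYP-D3(BJ)/def2-SVP to B3LYP-D3(BJ)/def2-TZVP//B3LYP-D3(BJ)/def2-SVP raises the barrier, counted from the separated molecules, by 4.0 kcal/mol.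

Solvent comes last. For the first solvent I have two models. Going from the gas phase to a conductor-like polarizable continuum model of acetonitrile at B3LYP-D3(BJ)/def2-SVP, in electronic energy, raises the barrier, counted from the separated molecules, by 2.4 kcal/mol. Going from the gas phase to the SMD (solvation model based on density) continuum model of acetonitrile at B3LYP-D3(BJ)/def2-SVP, in electronic energy, raises the barrier, counted from the separated molecules, by 1.9 kcal/mol. The second solvent gets the same pair of models. Going from the gas phase to a conductor-like polarizable continuum model of toluene at B3LYP-D3(BJ)/def2-SVP, in electronic energy, raises the barrier, counted from the separated molecules, by 1.3 kcal/mol. Going from the gas phase to the SMD (solvation model based on density) continuum model of toluene at B3LYP-D3(BJ)/def2-SVP, in electronic energy, raises the barrier, counted from the separated molecules, by 1.5 kcal/mol.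

Now I go to where the step leads, the ring with its new bonds. The step delivers a reaction energy that comes to -21.6 kcal/mol between the minima at the two ends of the path, in electronic energy at ωB97M-V/def2-TZVP//B3LYP-D3(BJ)/def2-SVP in the gas phase. The same path shows a reaction energy that comes to -17.1 kcal/mol between the minima at the two ends of the path, in electronic energy at B3LYP-D3(BJ)/def2-SVP in the gas phase. The two sides show a reaction energy that comes to -25.4 kcal/mol between the separate, relaxed molecules of the two sides, in electronic energy at ωB97M-V/def2-TZVP//B3LYP-D3(BJ)/def2-SVP in the gas phase. The blind forecast of -14.0 kcal/mol for the reaction energy in electronic energy between the separate, relaxed molecules of the two sides at ωB97M-V/def2-TZVP//B3LYP-D3(BJ)/def2-SVP in the gas phase turned out 11.4 kcal/mol too high.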